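`C[Si](C)(C)[N:4]=[N+:3]=[N-:9].C[C:6]#[C:5]c1ccco1`

I start with what has to be made. N4-C5 is a new bond. N9-C6 is a new bond. I write the step down: `C[Si](C)(C)[N:4]=[N+:3]=[N-:9].C[C:6]#[C:5]c1ccco1>>C[Si](C)(C)[n:4]1[n:3][n:9][c:6](C)[c:5]1-c1ccco1`. As drawn, from left to right, this step is a 1,3-dipolar cycloaddition of an azide to an alkyne.

Now I read the partners atom by atom. The azide is the chain N4, N3, N9. N4 carries the trimethylsilyl group through silicon. N3 is the middle nitrogen and bears the formal plus charge. N9 is the terminal nitrogen and bears the formal minus charge. N4-N3 is drawn double. N3-N9 is drawn double too. In the alkyne, C5-C6 is the triple bond. C5 carries the furan ring. C6 carries the methyl group.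

So I pair the atoms up. N4, with its trimethylsilyl group, joins C5, with its furan ring. N9 joins C6, with its methyl group. Nothing has to break: the three nitrogens stay linked in a chain, and C5 stays joined to C6. The drawn product has a five-membered ring of three nitrogens and two carbons. I commit to that connectivity and move on.

Now I walk the path from the reactant end. Here the level is B3LYP-D3(BJ)/def2-SVP in the gas phase, energies are told in electronic energy and a barrier is measured from the complex of the two partners, save where something else is named. By bond order is meant the Wiberg bond order in the IAO basis, by charge the IAO charge. I watch N4 against C5, and N9 against C6. In the calculation, at 26% of the stretch of the path in which the bonds change, the electronic energy at B3LYP-D3(BJ)/def2-SVP in the gas phase is 23.9 kcal/mol above the complex of the two partners, with N4-C5 at 2.26 Å (bond order 0.21), N9-C6 at 2.18 Å (0.25).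

Where does the transition state lie? The transition state comes at 32% of the stretch of the path in which the bonds change.

How high does it stand? The calculation gives a 24.4 kcal/mol barrier at B3LYP-D3(BJ)/def2-SVP in the gas phase, in electronic energy, above the complex of the two partners. Beside it stands a 27.6 kcal/mol barrier at ωB97M-V/def2-TZVP//B3LYP-D3(BJ)/def2-SVP in the gas phase, in electronic energy, above the complex of the two partners.

How far have the two new bonds come at that point? The two forming bonds have made 24% of their change in bond order at the transition state, on average: by that measure (under 40% early, over 60% late) it is early; where it lies on the way, in per cent of the stretch, is another measure.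

Along the path the bonds change in one stage. Then I return to N4-C5 and N9-C6. At 99% of the stretch of the path in which the bonds change, the electronic energy at B3LYP-D3(BJ)/def2-SVP in the gas phase is 37.9 kcal/mol below the complex of the two partners, with N4-C5 at 1.48 Å (bond order 1.14), N9-C6 at 1.39 Å (1.28).

From the point at 99% of that stretch the energy has 19.8 kcal/mol yet to fall to the minimum at the product end of the path. The step has a reaction energy of -57.7 kcal/mol at B3LYP-D3(BJ)/def2-SVP in the gas phase, in electronic energy, between the minima at the two ends of the path.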